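Which bonds have to be made and broken in `FC(F)(F)[C:10]([CH:9]=[C:8]=[O:2])=[O:5].C[Si](C)(C)C[CH:4]=[O:1]>>C[Si](C)(C)C[C@@H:4]1[O:5][C:10](C(F)(F)F)=[CH:9][C:8](=[O:2])[O:1]1`? Two new bonds, O5-C4 and C8-O1, have to be made, and no bond is broken outright: every other change is a change of bond order.

Start with the two molecules. `[O:2]=[C:8]=[CH:9][C:10](=[O:5])C(F)(F)F` is a ketene: C8 stands between O2 and C9, with a double bond to each. C9 carries one hydrogen and is joined to C10, and C10 holds the carbonyl oxygen O5 and the trifluoromethyl group. `C[Si](C)(C)C[CH:4]=[O:1]` is an aldehyde: C4 carries one hydrogen, a double bond to O1, and a methylene group that bears the trimethylsilyl group.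

Now count the atoms. The stretch O5, C10, C9, C8 has four atoms, and the aldehyde adds C4 and O1. O5 joins C4 and C8 joins O1, so a ring of six atoms closes in the product as drawn. O2 stays outside that ring as a carbonyl oxygen on C8.

Next, follow the double bonds. C4-O1 drops to a single bond. O5-C10 drops to a single bond as well, and so does C9-C8. C10-C9 rises to a double bond, which leaves the trifluoromethyl group on a ring carbon of that new double bond.

In the product, C4 carries O1, O5, a hydrogen and the silylmethyl arm. Those are four different groups, so C4 is a stereocentre, and the drawing shows one configuration. No bond at the trimethylsilyl group or the trifluoromethyl group changes as drawn.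

How high is the barrier to this ring closure? Energies are electronic, at B3LYP-D3(BJ)/def2-SVP; the barrier is counted from the complex of the two partners; each number in a solvent rests on single points at the gas-phase geometries and is set against the gas phase; 0.5 kcal/mol or less counts as about the same. For this step the calculation finds a barrier of 6.3 kcal/mol in the gas phase. In the conductor-like model acetonitrile lowers the barrier by 0.5 kcal/mol and toluene lowers it by 0.3 kcal/mol: both count as about the same as in the gas phase. In SMD acetonitrile lowers the barrier by 1.0 kcal/mol and toluene lowers it by 0.9 kcal/mol. The two continuum models part most for toluene: SMD gives a barrier 0.6 kcal/mol lower than the conductor-like model. Charges are IAO charges. The labelled atoms are the ketene atoms O2, C8, C9, C10 and O5 and the aldehyde atoms C4 and O1: at them O5-C4 and C8-O1 form, C10-C9 rises to a double bond, and O5-C10, C9-C8 and C4-O1 drop to single bonds. At the transition state the labelled atoms bear about as much charge, signs aside, as at the reactant end of the path. Take 100 steps computed alike whose labelled atoms bear about as much charge, signs aside, at the transition state: acetonitrile in the conductor-like model lowers the barrier in 46 of them, leaves it about the same in 36 and raises it in 18; this step is among the 36 with about the same barrier; in SMD acetonitrile lowers this step's barrier.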